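`COC(=O)Oc1ccc([C:9]#[N+:6][S-:7])cc1.Cl[C:4]#[CH:8]`

C9 carries an aryl ring, and that ring holds a methyl carbonate group para to C9. C9 is triple-bonded to N6, which bears a formal plus charge, and S7 hangs on N6 with a formal minus charge. In the other molecule C4 and C8 share a triple bond, with a chlorine on C4 and a hydrogen on C8. Both sides as drawn: `COC(=O)Oc1ccc([C:9]#[N+:6][S-:7])cc1.Cl[C:4]#[CH:8]>>COC(=O)Oc1ccc(-[c:9]2[n:6][s:7][cH:8][c:4]2Cl)cc1`. As drawn, from left to right, this step is a 1,3-dipolar cycloaddition of a nitrile sulfide to an alkyne. Two bonds form, C9-C4 and S7-C8. The chlorine-bearing carbon ends up joined to the aryl-bearing carbon, and the hydrogen-bearing carbon ends up joined to sulfur. The product holds a five-membered ring.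

How high should the climb be, judging from these structures alone? The forecaster reasoned that a high-energy dipole with a weak nitrogen-sulfur linkage and small frontier gaps should react with an alkyne easily. It thought the chlorine would add some activation by lowering the alkyne's empty orbital. And the energy of the whole step? The forecaster reasoned that a new ring with two new sigma bonds should make the step strongly downhill. It thought the new carbon-carbon bond would be a strong one.

Time to put energies on this. For everything below, unless something else is named, an energy here is an electronic energy at ωB97M-V/def2-TZVP on geometries from B3LYP-D3(BJ)/def2-SVP in the gas phase, and a barrier is counted from the separated molecules. The saddle point gives a barrier in electronic energy above the separated molecules at ωB97M-V/def2-TZVP//B3LYP-D3(BJ)/def2-SVP in the gas phase that comes to 12.3 kcal/mol. On the height of this climb, the blind forecast of 12.0 kcal/mol for the barrier in electronic energy above the separated molecules at ωB97M-V/def2-TZVP//B3LYP-D3(BJ)/def2-SVP in the gas phase was 0.3 kcal/mol too low, which counts as a hit.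

Now the same saddle point in other kinds of energy, one kind at a time. The opening correction gives a barrier in electronic energy with zero-point energy above the separated molecules at ωB97M-V/def2-TZVP//B3LYP-D3(BJ)/def2-SVP in the gas phase that comes to 12.6 kcal/mol. Next comes a barrier in enthalpy above the separated molecules at ωB97M-V/def2-TZVP//B3LYP-D3(BJ)/def2-SVP in the gas phase that comes to 12.3 kcal/mol. The free energy of activation is the difference in free energy between the saddle point and the reactants, the quantity that a rate constant depends on. Its plain form comes out as a barrier in free energy (harmonic, 1 atm) above the separated molecules at ωB97M-V/def2-TZVP//B3LYP-D3(BJ)/def2-SVP in the gas phase that comes to 23.1 kcal/mol. The treatment of the low modes brings a barrier in free energy (low modes after Grimme, 1 atm) above the separated molecules at ωB97M-V/def2-TZVP//B3LYP-D3(BJ)/def2-SVP in the gas phase that comes to 24.0 kcal/mol. The standard state is the last variable, with a barrier in free energy (harmonic, 1 M) above the separated molecules at ωB97M-V/def2-TZVP//B3LYP-D3(BJ)/def2-SVP in the gas phase that comes to 21.2 kcal/mol and a barrier in free energy (low modes after Grimme, 1 M) above the separated molecules at ωB97M-V/def2-TZVP//B3LYP-D3(BJ)/def2-SVP in the gas phase that comes to 22.1 kcal/mol.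

So far every count has run from the separated molecules. The two partners also form a complex, and that minimum at the reactant end of the path is a starting point of its own. From there the calculation has a barrier in electronic energy above the complex of the two partners at ωB97M-V/def2-TZVP//B3LYP-D3(BJ)/def2-SVP in the gas phase that comes to 19.0 kcal/mol. The same starting point carries a barrier in free energy (harmonic, 1 M) above the complex of the two partners at ωB97M-V/def2-TZVP//B3LYP-D3(BJ)/def2-SVP in the gas phase that comes to 19.8 kcal/mol.

Now for where the step leads. The step reaches a reaction energy of -90.5 kcal/mol in electronic energy between the separate, relaxed molecules of the two sides at ωB97M-V/def2-TZVP//B3LYP-D3(BJ)/def2-SVP in the gas phase. The blind forecast of -72.0 kcal/mol for the reaction energy in electronic energy between the separate, relaxed molecules of the two sides at ωB97M-V/def2-TZVP//B3LYP-D3(BJ)/def2-SVP in the gas phase was 18.5 kcal/mol too high. The path closes with a reaction energy of -83.8 kcal/mol in electronic energy between the minima at the two ends of the path at ωB97M-V/def2-TZVP//B3LYP-D3(BJ)/def2-SVP in the gas phase. The same two ends carry a reaction energy of -76.0 kcal/mol in electronic energy between the minima at the two ends of the path at B3LYP-D3(BJ)/def2-SVP in the gas phase.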